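The bonds to be made and broken are named by the atom labels of the reaction as drawn, `C[CH:1]=[C:3]=O.FC(F)(F)[CH:8]=[O:9]>>C[C@H:1]1[C:3](=O)[O:9][C@H:8]1C(F)(F)F`. The step drawn here, read from left to right, is a [2+2] cycloaddition of a ketene with a carbonyl compound to a beta-lactone. Two bonds have to be made: C1-C8 and C3-O9. No bond has to be broken outright; the two bonds that give way are double bonds, C1-C3 and C8-O9, and each drops to a single bond. The ketene `C[CH:1]=[C:3]=O` supplies C1 and C3. Its cumulated unit runs from C1 through C3 to the oxygen on C3, with a double bond on each side of C3. C1 carries a methyl group and one hydrogen, while C3 carries no hydrogen and has no substituent beyond its two double bonds. The second molecule, trifluoroacetaldehyde, `[O:9]=[CH:8]C(F)(F)F`, supplies C8 and O9. C8 carries one hydrogen and a trifluoromethyl group, and O9 is bonded to C8 alone. Neither molecule carries a formal charge. The pairing of the reacting atoms is fixed by the labels: the methyl-bearing carbon of the ketene joins the carbonyl carbon of the aldehyde, and the central carbon of the ketene joins the aldehyde oxygen. The double bond between C3 and its own oxygen takes no part in these changes. Every atom of the two molecules reappears in the product `C[C@H:1]1[C:3](=O)[O:9][C@H:8]1C(F)(F)F`, and no fragment leaves. What is new in it is a four-membered ring of C1, C3, O9 and C8, in which C3 remains a carbonyl carbon, now also bonded to the ring oxygen O9. C1, with its methyl group, and C8, with its trifluoromethyl group, are now stereocentres, each with a configuration defined in the drawn structure. B3LYP-D3(BJ)/def2-SVP for energies, geometries and harmonic frequencies alike, ideal gases at 298.15 K and 1 atm each; in this class two molecules meet at the saddle point, and barriers count from the separated molecules. The Gibbs free energy of activation is the electronic barrier plus the changes in zero-point energy and thermal enthalpy, plus the entropy term, which is minus the temperature times the change in entropy. The barrier goes from 15.4 kcal/mol in electronic energy to 29.7 kcal/mol in free energy: by +14.3 kcal/mol. By itself the entropy term is +13.6 kcal/mol: two molecules that moved freely are one unit at the saddle point, and that motion is now vibration. Over 380 counted reactions of the class: a median of +14.2 kcal/mol, +13.6 kcal/mol to +15.1 kcal/mol for four in five; here it lies inside that range. Among these reactions a correction of +14.2 kcal/mol brought the electronic barrier to the one in free energy, within a margin of 0.9 kcal/mol, in at least four cases in five. For this reaction the sum is 29.6 kcal/mol, the computed barrier 29.7 kcal/mol: a gap of 0.1 kcal/mol, inside the margin.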